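What can be read off the drawing before any energy is asked for? In `N#C[C:1]1=[CH:4]CC[CH:7]=[CH:3]1` a six-membered ring holds four conjugated carbons, C4, C1, C3 and C7, and the cyano group sits on C1, next to the terminus C4. The partner `[CH2:9]=[O:2]` has nothing on C9 but hydrogen. C7-C9 forms and C4-O2 forms, C7-C3 and C1-C4 each drop to a single bond, C3-C1 rises to a double bond, and C9-O2 drops to a single bond. The product is `N#CC1=C[C@@H]2CC[C@H]1OC2`, where the cyano group still stands on a double-bonded carbon.

How high should the climb be? The forecaster reasoned that the cyano group pulls electron density out of the diene. It thought that formaldehyde is itself electron-poor, so the mismatch would push the barrier up against that of a plain diene. For the reaction energy, the forecaster argued that two sigma bonds replacing two pi bonds should release energy. It expected the strong carbonyl pi bond and the bicyclic frame to trim that release, and the kept conjugation of the cyano group was thought to give a bit back.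

A number needs its convention: the level is ωB97M-V/def2-TZVP//B3LYP-D3(BJ)/def2-SVP in the gas phase and the energies are given in electronic energy, unless something else is named; a barrier is counted from the separated molecules. With that fixed, the saddle point stands as a 20.2 kcal/mol barrier in electronic energy above the separated molecules at ωB97M-V/def2-TZVP//B3LYP-D3(BJ)/def2-SVP in the gas phase. The blind forecast of 26.0 kcal/mol for the barrier in electronic energy above the separated molecules at ωB97M-V/def2-TZVP//B3LYP-D3(BJ)/def2-SVP in the gas phase came out 5.8 kcal/mol too high. What does the product side bring? The calculation finds a reaction energy in electronic energy between the separate, relaxed molecules of the two sides at ωB97M-V/def2-TZVP//B3LYP-D3(BJ)/def2-SVP in the gas phase that comes to -24.9 kcal/mol. On that quantity, the blind forecast of -20.0 kcal/mol for the reaction energy in electronic energy between the separate, relaxed molecules of the two sides at ωB97M-V/def2-TZVP//B3LYP-D3(BJ)/def2-SVP in the gas phase came out 4.9 kcal/mol too high.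

Which kind of energy is meant? For the vibrational ground level, going from electronic energy to electronic energy with zero-point energy at B3LYP-D3(BJ)/def2-SVP in the gas phase raises the barrier, counted from the separated molecules, by 2.8 kcal/mol. Next, going from electronic energy to enthalpy at B3LYP-D3(BJ)/def2-SVP in the gas phase raises the barrier, counted from the separated molecules, by 1.5 kcal/mol. Then comes the entropy term: going from electronic energy to free energy (harmonic, 1 atm) at B3LYP-D3(BJ)/def2-SVP in the gas phase raises the barrier, counted from the separated molecules, by 14.3 kcal/mol. How are soft vibrations handled? In the treatment after Grimme each vibration's entropy lies between that of a harmonic oscillator and that of a free rotor, closer to the rotor the softer the vibration, while zero-point energy and enthalpy stay harmonic. With it, going from electronic energy to free energy (low modes after Grimme, 1 atm) at B3LYP-D3(BJ)/def2-SVP in the gas phase raises the barrier, counted from the separated molecules, by 14.6 kcal/mol. Which standard state? Keeping the harmonic treatment, the same saddle point is quoted as a 32.6 kcal/mol barrier in free energy (harmonic, 1 M) above the separated molecules at ωB97M-V/def2-TZVP//B3LYP-D3(BJ)/def2-SVP in the gas phase.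

From where is the count taken? The two molecules can form a complex, and from there the computed climb is a 23.5 kcal/mol barrier in electronic energy above the complex of the two partners at ωB97M-V/def2-TZVP//B3LYP-D3(BJ)/def2-SVP in the gas phase.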